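Study note on one proton step, reaction first: `c1c2[C@@H](NCCc2cc(c1O)O)[C@@]([O-:3])(OCC(F)(F)F)[NH+:10]1CCCC1.[c:7]1([nH:2]cccc1)=[O:4]>>C1CC[N:10]([C@]([C@@H]2NCCc3cc(c(cc32)O)O)([OH:3])OCC(F)(F)F)C1.[OH:4][c:7]1cccc[n:2]1`

Seeing these structures, the forecaster thought of the pyridone as a bifunctional shuttle for two protons. It pictured one concerted relay with no separate intermediate.

What the drawing itself gives: in the substrate O3 carries the negative charge and N10 the positive one, and H10 sits on N10. The tetrahedral carbon that holds O3 and N10 also bears a trifluoroethoxy group. In the pyridone H2 sits on N2, and O4 is the carbonyl oxygen on C7. O3-H2 and H10-O4 form, while N10-H10 and N2-H2 break.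

As drawn, the step is a proton relay by way of 2-pyridone that turns a zwitterionic tetrahedral adduct into the neutral one.

Back to the forecaster, on the two protons. The forecaster judged O3 to be the strongest base present. It allowed that the trifluoroethoxy group and the ammonium centre would reduce the basicity of O3 somewhat. It expected the neutral pyridone carbonyl to be a weak base toward H10 until N2 had given up H2. H2 should therefore sit close to O3 at the transition state. H10 should stay mainly on N10 and only lean toward O4.

Then the energy. The forecaster reasoned that separated charges on atoms bound to the same carbon should be very unfavourable. It judged the cost of tautomerising the pyridone to be small against the gain from neutralising those charges. The forecaster inferred its guess for the barrier from that balance.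

Now the calculation. Behind both energies and geometries stands a neural network potential named OrbMol v2. Barriers start from the minimum at the start of the path, in gas-phase electronic energy, unless noted; in that minimum the molecules form a single complex.

The step carries a barrier of 5.5 kcal/mol. The blind forecast of 2.5 kcal/mol for the barrier ended up 3.0 kcal/mol too low. For the energy balance of the step, the calculation returns a reaction energy that comes to -1.6 kcal/mol between the minima at either end, the products lying together as one complex. The barrier comes from a single initial conformer.

On to the geometry, beginning with the two bonds that break. The reactant has N10-H10 of length 1.04 Å at the path's reactant end and N2-H2 measuring 1.05 Å at the reactant end of the path. At the transition state, N2-H2 in the transition state, 1.36 Å, is longer than N10-H10, 1.12 Å.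

Bond orders help here too. GFN2-xTB gave the bond orders, of Wiberg's kind. The two breaking bonds show N10-H10 with a bond order of 0.66 at the saddle point and N2-H2 with a bond order of 0.35. The two forming bonds show O3-H2 with a bond order of 0.51 and H10-O4 with a bond order of 0.23. The pyridone's carbon-oxygen link has O4-C7 with a bond order of 1.38.

Next, the new bond at the alkoxide oxygen. In the product the calculation shows an O3-H2 distance of 0.99 Å at the product end. The saddle point has O3-H2 at 1.15 Å at the saddle. The guess of 1.20 Å for O3-H2 came out 0.05 Å too long.

Last, the new bond at the pyridone oxygen. The product has H10-O4 of length 1.00 Å in the path's last minimum. The saddle point has H10-O4 at 1.44 Å at the saddle. The guess of 1.50 Å for H10-O4 lay 0.06 Å too long. The potential imitates ωB97M-V with def2-TZVPD. The energy of the saddle point was lowered by three tenths of a kcal/mol, to agree with DFT on steps of this kind.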